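`C[C:9](=[O:8])[C@H:4](C(F)(F)F)[SiH3:6]`

At the reactant end of the path, C4 is a saturated carbon that bears four different substituents: a hydrogen, a trifluoromethyl group, a silyl group through Si6, and the carbonyl carbon C9. C9 also carries a methyl group and is double-bonded to O8, while Si6 bears three hydrogens. Si6 is bonded to C4 and has no bond to O8. Counted along the chain Si6, C4, C9, O8, the oxygen stands three bonds away from silicon. The step as drawn reads `C[C:9](=[O:8])[C@H:4](C(F)(F)F)[SiH3:6]>>C/[C:9]([O:8][SiH3:6])=[CH:4]/C(F)(F)F`. On the right, Si6 is bonded to O8 and a double bond joins C4 and C9; C4 keeps its hydrogen and its trifluoromethyl group, and C9 keeps its methyl group. O8 has one bonded neighbour on the left, C9, and two on the right, C9 and Si6. Neither side carries a formal charge, and both drawings hold the same atoms.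

As drawn, from left to right, this step is a 1,3-shift of a silyl group from carbon to oxygen.

At silicon, the drawings call for one new bond and one broken bond: Si6-O8 forms and Si6-C4 breaks. Within the chain, C4-C9 rises to a double bond and C9-O8 drops to a single bond. Three matters stay open: where silicon stands on the way across, where the transition state lies, and how high it stands.

Throughout, unless something else is named, an energy here is an electronic energy at B3LYP-D3(BJ)/def2-SVP in the gas phase, and a barrier is counted from the minimum at the reactant end of the path. For the bonds, by bond order is meant the Wiberg bond order in the IAO basis, by charge the IAO charge.

Which distances does Si6 keep to O8 and to C4 on the way across? At 49% of the stretch of the path in which the bonds change the electronic energy at B3LYP-D3(BJ)/def2-SVP in the gas phase is 30.5 kcal/mol above the minimum at the reactant end of the path, with Si6-O8 at 1.97 Å (bond order 0.38), Si6-C4 at 2.25 Å (0.49).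

Where does the transition state lie? The transition state comes at 56% of the stretch of the path in which the bonds change. Judged by how far the bond changes have come at the transition state, 58% on average (under 40% early, over 60% late), the transition state is central; the per cent of the stretch says where it lies on the way, which is another measure.

How high does it stand? The computed climb comes out as a 31.5 kcal/mol barrier in electronic energy above the minimum at the reactant end of the path at B3LYP-D3(BJ)/def2-SVP in the gas phase. Beside it stands a 27.8 kcal/mol barrier in electronic energy above the minimum at the reactant end of the path at ωB97M-V/def2-TZVP//B3LYP-D3(BJ)/def2-SVP in the gas phase. Over the whole step, the path runs in one stage.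

What has become of Si6-C4 and Si6-O8 where the stretch of changing bonds closes? At 100% of the stretch of the path in which the bonds change the electronic energy at B3LYP-D3(BJ)/def2-SVP in the gas phase is 13.9 kcal/mol above the minimum at the reactant end of the path, with Si6-O8 at 1.73 Å (bond order 0.71), Si6-C4 at 2.85 Å (0.03). At 100% of that stretch the path is not yet at its end: the energy there lies 20.2 kcal/mol above the minimum at the product end of the path. The calculation gives a -6.3 kcal/mol reaction energy in electronic energy between the minima at the two ends of the path at B3LYP-D3(BJ)/def2-SVP in the gas phase.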